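Let us put the step on the board: `C[C:7](C)=[N+:8]=[N-:1].CC[C:2]#[C:6]C>>CC[C:2]1=[C:6](C)[C:7](C)(C)[N:8]=[N:1]1`. Two bonds have to be made, C7-C6 and N1-C2, and the drawing shows nothing that comes apart entirely. C7-N8 drops to a single bond, and C6-C2, triple on the left, stands double on the right. The step drawn here, read from left to right, is a 1,3-dipolar cycloaddition of a diazo compound to an alkyne.

Let us read the partners. In `C[C:7](C)=[N+:8]=[N-:1]`, C7 carries two methyl groups, N8 bears the formal positive charge and the end atom N1 the formal negative one. In `C[C:6]#[C:2]CC`, C6 carries a methyl group and C2 an ethyl group. So C7 bonds to the methyl-bearing carbon of the triple bond, and N1 bonds to the ethyl-bearing one. The product `CC[C:2]1=[C:6](C)[C:7](C)(C)[N:8]=[N:1]1` has a five-membered ring, running C2, C6, C7, N8, N1, and the formal charges are gone.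

The saddle point between these two sides was located at B3LYP-D3(BJ)/def2-SVP in the gas phase, and there the reacting atoms form a ring of five atoms. That optimisation also supplied the minima on both sides, and every other level here is a single point on those geometries. How high does this saddle point stand above the two separated molecules? What does each of the other levels give for it? And how far does each of those values stand from the value at the geometry's own level?

What follows is electronic energy at B3LYP-D3(BJ)/def2-SVP in the gas phase, with each barrier counted from the separated molecules, wherever nothing else is named. For the geometry's own level the calculation gives a barrier of 12.8 kcal/mol at B3LYP-D3(BJ)/def2-SVP in the gas phase, in electronic energy, above the separated molecules. We take the other levels one at a time, along their names. The first single point on our list has a barrier of 19.6 kcal/mol at B3LYP/6-31G(d)//B3LYP-D3(BJ)/def2-SVP in the gas phase, in electronic energy, above the separated molecules. Next stands a barrier of 14.9 kcal/mol at B3LYP-D3(BJ)/def2-TZVP//B3LYP-D3(BJ)/def2-SVP in the gas phase, in electronic energy, above the separated molecules. For the third we have a barrier of 12.6 kcal/mol at PBE0-D3(BJ)/def2-SVP//B3LYP-D3(BJ)/def2-SVP in the gas phase, in electronic energy, above the separated molecules. The fourth comes to a barrier of 15.3 kcal/mol at M06-2X/6-311+G(d,p)//B3LYP-D3(BJ)/def2-SVP in the gas phase, in electronic energy, above the separated molecules. The fifth brings a barrier of 15.9 kcal/mol at ωB97X-D/6-311+G(d,p)//B3LYP-D3(BJ)/def2-SVP in the gas phase, in electronic energy, above the separated molecules.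

Now the whole reaction, from the two molecules on the left to the ring on the right. The geometry's own level has a -55.7 kcal/mol reaction energy at B3LYP-D3(BJ)/def2-SVP in the gas phase, in electronic energy, between the separate, relaxed molecules of the two sides. The first single point has a -50.2 kcal/mol reaction energy at B3LYP/6-31G(d)//B3LYP-D3(BJ)/def2-SVP in the gas phase, in electronic energy, between the separate, relaxed molecules of the two sides. Next stands a -51.1 kcal/mol reaction energy at B3LYP-D3(BJ)/def2-TZVP//B3LYP-D3(BJ)/def2-SVP in the gas phase, in electronic energy, between the separate, relaxed molecules of the two sides. For the third we have a -63.9 kcal/mol reaction energy at PBE0-D3(BJ)/def2-SVP//B3LYP-D3(BJ)/def2-SVP in the gas phase, in electronic energy, between the separate, relaxed molecules of the two sides. The fourth comes to a -57.6 kcal/mol reaction energy at M06-2X/6-311+G(d,p)//B3LYP-D3(BJ)/def2-SVP in the gas phase, in electronic energy, between the separate, relaxed molecules of the two sides. The fifth brings a -60.4 kcal/mol reaction energy at ωB97X-D/6-311+G(d,p)//B3LYP-D3(BJ)/def2-SVP in the gas phase, in electronic energy, between the separate, relaxed molecules of the two sides.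

Back to the barrier, and to the distance of each level from the geometry's own, in the same order. We begin with the first single point: going from B3LYP-D3(BJ)/def2-SVP to B3LYP/6-31G(d)//B3LYP-D3(BJ)/def2-SVP, in electronic energy in the gas phase, raises the barrier, counted from the separated molecules, by 6.8 kcal/mol. For the next one, going from B3LYP-D3(BJ)/def2-SVP to B3LYP-D3(BJ)/def2-TZVP//B3LYP-D3(BJ)/def2-SVP, in electronic energy in the gas phase, raises the barrier, counted from the separated molecules, by 2.1 kcal/mol. Third on our list, going from B3LYP-D3(BJ)/def2-SVP to PBE0-D3(BJ)/def2-SVP//B3LYP-D3(BJ)/def2-SVP, in electronic energy in the gas phase, moves the barrier, counted from the separated molecules, by 0.2 kcal/mol: the two values count as about the same. For the fourth, going from B3LYP-D3(BJ)/def2-SVP to M06-2X/6-311+G(d,p)//B3LYP-D3(BJ)/def2-SVP, in electronic energy in the gas phase, raises the barrier, counted from the separated molecules, by 2.5 kcal/mol. And for the fifth, going from B3LYP-D3(BJ)/def2-SVP to ωB97X-D/6-311+G(d,p)//B3LYP-D3(BJ)/def2-SVP, in electronic energy in the gas phase, raises the barrier, counted from the separated molecules, by 3.1 kcal/mol.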